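What sits on and next to the reacting atoms of these two molecules? The step as drawn is `Br[C:4]#[N+:7][O-:1].O=C1C=C(Cl)C(=O)[CH:6]=[CH:2]1>>O=C1C=C(Cl)C(=O)[C@H:6]2[C:4](Br)=[N:7][O:1][C@@H:2]12`.

As drawn, from left to right, this step is a 1,3-dipolar cycloaddition of a nitrile oxide to an alkene.

What does the nitrile oxide bring? Its three reacting atoms run in a chain from O1 through N7 to C4. O1 carries the formal negative charge and N7 the formal positive charge. C4, triple-bonded to N7, carries a bromine atom.

What does the other molecule bring? It is a chlorobenzoquinone, a six-membered ring with two carbonyl groups. C2 and C6 are the two carbons of the ring double bond that has no chlorine. Each carries one hydrogen and stands next to a carbonyl carbon. The chlorine sits on the other ring double bond, on the carbon beside the carbonyl carbon that neighbours C6.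

Which bonds are new? C4-C6 forms, and O1-C2 forms.

What becomes of the bonds between these atoms? C6-C2 drops to a single bond. C4-N7, triple in the reactant, is a double bond in the product.

What does the product look like? A five-membered ring of O1, N7, C4, C6 and C2 shares C6-C2 with the six-membered ring, and the drawing has no formal charges.

All barriers rest on electronic energies from B3LYP-D3(BJ)/def2-SVP; the geometries are those optimised in the gas phase, and a solvent model enters by single-point energies on them; as its zero a barrier has the separated molecules.

For this step a barrier of 2.3 kcal/mol in the gas phase stands beside one of 3.5 kcal/mol in a conductor-like polarizable continuum model of acetonitrile, a shift of +1.2 kcal/mol with the change of medium.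

Looking at all 1,540 counted steps of this class, the median shift of the barrier is +1.6 kcal/mol; eight of ten lie between +0.8 kcal/mol and +3.0 kcal/mol; this step is one of the counted; it lies within that span.

With a further step of the class in view, to get the barrier in the conductor-like model of acetonitrile, add 1.6 kcal/mol to the one in the gas phase, plus or minus 1.4 kcal/mol (so far does the span reach from its median); the margin tells how well the one medium's barrier can stand in for the other's, nothing on the continuum model's accuracy; with 1.4 kcal/mol of margin on 1.6 kcal/mol, eight cases of ten share the sign of the shift, while its size runs from +0.8 kcal/mol to +3.0 kcal/mol.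

On the present step 2.3 kcal/mol plus 1.6 kcal/mol comes out at 3.9 kcal/mol, and the calculation in the conductor-like model of acetonitrile has 3.5 kcal/mol, and that leaves 0.4 kcal/mol, inside the margin; without the 1.6 kcal/mol of the rule the gap is 1.2 kcal/mol.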